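`[CH:8]#[N+:9][O-:3].Cc1cccc(/[CH:1]=[N:6]/C)c1`

Two bonds have to be made, C8-N6 and O3-C1, and none has to be broken outright, in `[CH:8]#[N+:9][O-:3].Cc1cccc(/[CH:1]=[N:6]/C)c1>>Cc1cccc([C@@H:1]2[O:3][N:9]=[CH:8][N:6]2C)c1`. The step drawn here, read from left to right, is a 1,3-dipolar cycloaddition of a nitrile oxide to an imine. The nitrile oxide carries a single hydrogen on C8. C8 is triple-bonded to N9, which bears the formal positive charge, and O3 on N9 bears the formal negative charge. The imine has one hydrogen and an aryl ring on C1, and that ring carries a methyl group meta to C1. N6 bears a methyl group of its own, and N6-C1 is drawn as a double bond with the aryl ring and the methyl group on N6 trans across it. In the step, C8-N9 drops to a double bond and N6-C1 drops to a single bond. The product is a neutral five-membered ring of C1, O3, N9, C8 and N6. C1 now bears O3, N6, its hydrogen and the aryl ring, and is a stereocentre as drawn, while C8 bears N6 and its hydrogen. Counted from the separated molecules: electronic energies, gas phase, geometries from B3LYP-D3(BJ)/def2-SVP throughout. -1.8 kcal/mol: by so much this step's barrier moves from M06-2X/def2-TZVP, 14.6 kcal/mol, to ωB97M-V/def2-TZVP, 12.8 kcal/mol. In its class, 72 steps computed alike, the same change comes to -2.6 kcal/mol in the median and to between -3.3 kcal/mol and -1.7 kcal/mol in eight of ten: this step lies inside that span. What to allow for on a next step of this class computed alike: 0.9 kcal/mol around the barrier at M06-2X/def2-TZVP with the class's median added, as in eight of ten or more of these steps. This step's own barriers, 14.6 kcal/mol at M06-2X/def2-TZVP and 12.8 kcal/mol at ωB97M-V/def2-TZVP, differ by 1.8 kcal/mol; the class's median added gives a sum of 12.0 kcal/mol, 0.8 kcal/mol away: within the allowance. This step belongs to the 72 steps counted.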